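Question: for the ring closure `C[C:2](=[C:7]=N)/[CH:8]=[CH:4]\O>>[H]/N=[C:7]1/[C:2](C)=[CH:8][CH:4]1O`, how high is the barrier, how long is the new bond at the saddle point, and where on the path does the saddle point lie?

The forecaster could see the two structures, the list of bonds that change, and the method and medium; it could see no energy, no length and no bond order. The reactant `C[C:2](=[C:7]=N)/[CH:8]=[CH:4]\O` is an open chain. C7 is doubly bonded both to nitrogen and to C2. C2 bears a methyl group and is singly bonded to C8, and C8 is doubly bonded to C4, which carries the hydroxyl group. In the product `[H]/N=[C:7]1/[C:2](C)=[CH:8][CH:4]1O` the bond C4-C7 forms, and a ring of four carbon atoms results. In that ring C2-C7 drops to a single bond, C2-C8 rises to a double bond and C4-C8 drops to a single bond, while the double bond from C7 to nitrogen stays outside the ring.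

The forecaster reasoned that this is a four-electron electrocyclic closure in which the terminal carbon would have to twist to reach the central carbon of the cumulated unit. It thought that this central carbon should be electrophilic and, mistakenly, that the hydroxyl group should make the other terminus electron rich; in an enol that group enriches the far carbon, here C8, rather than its own carbon, C4. The forecaster concluded that the new bond would have a polar character and that this should bring the barrier down against the cost of closing a small ring. It expected the terminal carbon to pyramidalise and rotate while the new bond was still long. The forecaster inferred that the ring alkene would be only partly developed at that point, so the saddle point should be central.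

Now the calculation, beginning with geometry. The optimised saddle point, where the reacting atoms form a ring of four atoms, has C4-C7 at 2.17 Å at the transition state, against C4-C7 at 1.56 Å at the product end of the path. On this distance, the blind forecast of 2.15 Å for C4-C7 at the transition state was 0.02 Å too short, which counts as a hit.

The next question is how the climb comes out. For all energies that come next, the level is ωB97M-V/def2-TZVP//B3LYP-D3(BJ)/def2-SVP in the gas phase and the energies are given in electronic energy, unless something else is named; a barrier is counted from the minimum at the reactant end of the path. The closure of the ring costs a barrier in electronic energy above the minimum at the reactant end of the path at ωB97M-V/def2-TZVP//B3LYP-D3(BJ)/def2-SVP in the gas phase that comes to 42.4 kcal/mol. The blind forecast of 24.0 kcal/mol for the barrier in electronic energy above the minimum at the reactant end of the path at ωB97M-V/def2-TZVP//B3LYP-D3(BJ)/def2-SVP in the gas phase was 18.4 kcal/mol too low. Between the open chain and the ring there is a reaction energy in electronic energy between the minima at the two ends of the path at ωB97M-V/def2-TZVP//B3LYP-D3(BJ)/def2-SVP in the gas phase that comes to -1.9 kcal/mol.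

What remains is the place of the saddle point on the path, and bond orders speak to that. Here by bond order is meant the Wiberg bond order in the IAO basis, by charge the IAO charge, at B3LYP-D3(BJ)/def2-SVP. The computed saddle point shows C4-C7 with a bond order of 0.43 at the transition state, and C4-C7 stands at 43% of its change in bond order. The three other bonds of the ring appear as C2-C7 with a bond order of 1.35, C2-C8 with a bond order of 1.41 and C4-C8 with a bond order of 1.34. In the calculation, along the path the bonds change in one stage. As to the position of the saddle point, the blind forecast that the transition state would be central holds: the saddle point is central.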